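What has to happen to the bonds in `CCOc1cccc([C:4]#[N+:5][S-:2])c1.Br[C:7]#[CH:8]>>CCOc1cccc(-[c:4]2[n:5][s:2][cH:8][c:7]2Br)c1`, and how high is the barrier for it?

The bonds to make are C4-C7 and S2-C8, and no bond has to break. The other changes sit in bonds that stay: C4-N5 is drawn as a triple bond on the left and as a bond of the ring on the right, and the drawing treats C7-C8 alike.

Take the partners one at a time. In the nitrile sulfide the chain runs C4, N5, S2. C4 carries the ethoxyphenyl ring, N5 bears a formal positive charge and S2 a formal negative one. The ends of that chain are C4 and S2, and each of them takes up a new bond. The ethoxy group stands meta on the phenyl ring, and no bond in it changes. In bromoacetylene, C7 carries the bromine and C8 carries the hydrogen, and a triple bond joins these two carbons. The labels give the pairing: C4 meets C7, and S2 meets C8.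

Now follow the atoms round: C4, N5, S2, C8, C7, and back to C4. That is a closed loop of five atoms, so the product is a five-membered ring, an isothiazole. Nitrogen and sulfur stay bonded to each other and sit side by side in that ring. The ethoxyphenyl ring remains on C4, which now has N5 and C7 as its ring neighbours. The bromine remains on C7, so it lies beside the carbon that bears the ethoxyphenyl ring, and the hydrogen on C8 lies beside S2.

The calculation treats all of this as a single step, with one saddle point between the complex of the partners and the product. The question left is how high that saddle point stands.

Energies are electronic, at B3LYP-D3(BJ)/def2-SVP; the barrier is counted from the complex of the two partners; each number in a solvent rests on single points at the gas-phase geometries and is set against the gas phase; 0.5 kcal/mol or less counts as about the same. For this ring closure the calculation finds a barrier of 15.1 kcal/mol in the gas phase. In acetonitrile the conductor-like model raises the barrier by 0.7 kcal/mol and SMD raises it by 0.5 kcal/mol: the second counts as about the same as in the gas phase. In toluene the conductor-like model raises the barrier by 0.3 kcal/mol and SMD raises it by 0.5 kcal/mol: both count as about the same as in the gas phase. In the conductor-like model the barrier comes out about the same in acetonitrile and in toluene: 0.4 kcal/mol apart. The charges are IAO charges. The labelled atoms are C4, the carbon bearing the ethoxyphenyl ring, N5 and S2 of the nitrile sulfide, and C7 and C8 of bromoacetylene; at them C4-C7 and S2-C8 form, and C4-N5 and C7-C8 are the drawn triple bonds that become ring bonds. Signs aside, the labelled atoms bear about as much charge at the transition state as at the reactant end of the path. Of every 100 steps computed alike whose labelled atoms bear about as much charge, signs aside, at the transition state, acetonitrile in the conductor-like model lowers the barrier in 46, leaves it about the same in 36 and raises it in 18: this step is one of the 18 with the higher barrier; in SMD acetonitrile leaves this step's barrier about the same.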